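`COC(=O)[N:4]=[N+:1]=[N-:7].CCC(=O)[C:8](C)=[CH2:2]`

Both alkenes carry a methyl group on C8 and two hydrogens on C2. Both meet the same azide, `COC(=O)[N:4]=[N+:1]=[N-:7]`, with a methoxycarbonyl group on N4. In the propanoyl member, `[CH2:2]=[C:8](C)C(=O)CC`, a ketone carbonyl stands directly on C8. In the (methoxycarbonyl)methyl member, `[CH2:2]=[C:8](C)CC(=O)OC`, a methylene stands on C8 and the ester group sits on that methylene. The one change therefore sits on C8, an atom that gains a bond. The reaction of the propanoyl member is drawn as `COC(=O)[N:4]=[N+:1]=[N-:7].CCC(=O)[C:8](C)=[CH2:2]>>CCC(=O)[C@@:8]1(C)[N:7]=[N:1][N:4](C(=O)OC)[CH2:2]1`: N4-C2 and N7-C8 are the two new bonds, and a ring of five atoms closes.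

What should the change do to the barrier? The forecaster reasoned that the azide would act as the electron-accepting partner and that the alkene would mainly govern the barrier. The forecaster judged that the methylene would insulate the ester from the double bond. The forecaster expected the ketone's conjugation to make its alkene a poorer partner, and it reasoned that this conjugation would have to be broken as C8 pyramidalised. It mistakenly thought the ketone's polarisation would run against the sense of addition drawn here, which in fact pairs that alkene's electrophilic carbon, C2, with the azide's nucleophilic end, N4. The forecaster concluded that the (methoxycarbonyl)methyl member would have the lower barrier, by a clear gap.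

Here the level is ωB97M-V/def2-TZVP//B3LYP-D3(BJ)/def2-SVP in the gas phase, energies are told in electronic energy and a barrier is measured from the separated molecules, save where something else is named. On the direction of the change, the blind forecast that the (methoxycarbonyl)methyl member would have the lower barrier does not hold: the barrier in electronic energy above the separated molecules at ωB97M-V/def2-TZVP//B3LYP-D3(BJ)/def2-SVP in the gas phase for the propanoyl member, 19.2 kcal/mol, is lower than that for the (methoxycarbonyl)methyl member, 21.6 kcal/mol. Side by side, the barrier in electronic energy above the separated molecules at ωB97M-V/def2-TZVP//B3LYP-D3(BJ)/def2-SVP in the gas phase of the propanoyl member lies 2.4 kcal/mol below that of the (methoxycarbonyl)methyl member. For the size of that gap, the blind forecast of 3.5 kcal/mol for the gap by which the (methoxycarbonyl)methyl member would lie below the other, both barriers taken in electronic energy above the separated molecules at ωB97M-V/def2-TZVP//B3LYP-D3(BJ)/def2-SVP in the gas phase, came out 5.9 kcal/mol too large.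

What do the two transition states look like? The bond orders are of Wiberg's kind, in the IAO basis and the charges are IAO charges, at B3LYP-D3(BJ)/def2-SVP. The transition state is early in both members. The two members are about the same in the mean share of their change in bond order that the two forming bonds have made and the charge on N7, all at the transition state.

Where do they differ? The changed group stands on C8, and there the charge on C8 at the transition state of the propanoyl member, -0.06 e, is more negative than that at the transition state of the (methoxycarbonyl)methyl member, 0.03 e. At C2, the carbon of the other new bond, the charge on C2 at the transition state of the propanoyl member, -0.19 e, is more positive than that at the transition state of the (methoxycarbonyl)methyl member, -0.23 e. The propanoyl member shows a charge of -0.20 e on N4 at the transition state of the propanoyl member, and the (methoxycarbonyl)methyl member shows a charge of -0.22 e on N4 at the transition state of the (methoxycarbonyl)methyl member.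

How evenly do the two new bonds form? Here the synchronicity at the transition state of the propanoyl member, 0.90, is smaller than that at the transition state of the (methoxycarbonyl)methyl member, 0.96.

Where does the step end? The reaction energy in electronic energy between the separate, relaxed molecules of the two sides at ωB97M-V/def2-TZVP//B3LYP-D3(BJ)/def2-SVP in the gas phase for the propanoyl member, -30.1 kcal/mol, is higher than that for the (methoxycarbonyl)methyl member, -33.8 kcal/mol.

Back at the two barriers, the barrier in electronic energy above the separated molecules at B3LYP-D3(BJ)/def2-SVP in the gas phase for the propanoyl member, 11.8 kcal/mol, is lower than that for the (methoxycarbonyl)methyl member, 14.1 kcal/mol.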